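Which bonds have to be made and broken in this step, `COC(=O)[C:4](C#N)=[N+:5]=[N-:3].COC(=O)[CH:8]=[CH2:6]>>COC(=O)[C@@:4]1(C#N)[N:5]=[N:3][C@@H:8](C(=O)OC)[CH2:6]1`, and what sits at each reacting atom?

The step drawn here, read from left to right, is a 1,3-dipolar cycloaddition of a diazo compound to an alkene.

Two bonds have to be made: C4-C6 and N3-C8. C4-C6 joins the carbon of the diazo compound to the methylene end of the alkene, and N3-C8 joins the terminal nitrogen to the alkene carbon that bears the ester group. Nothing has to be cut away completely. C4-N5 drops to a single bond, and C6-C8 drops to a single bond.

Now the molecules. On the left, `COC(=O)[C:4](C#N)=[N+:5]=[N-:3]` is the diazo compound. Its C4 carries a methyl ester group and a cyano group and heads a chain of three atoms, C4, N5 and N3, with a double bond between each neighbouring pair as drawn. N5 bears a formal positive charge and N3 a formal negative charge. The other reactant, `[CH2:6]=[CH:8]C(=O)OC`, is methyl acrylate: C6 is a methylene end with two hydrogens, C8 carries one hydrogen and a second methyl ester group, and a double bond joins the two carbons.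

On the right stands a single molecule, `COC(=O)[C@H:8]1[CH2:6][C@@:4](C#N)(C(=O)OC)[N:5]=[N:3]1`, with a five-membered ring that runs C4, N5, N3, C8, C6. Both formal charges are gone from the drawing, and the two neutral nitrogens share a double bond inside the ring. Its two stereocentres are C4, bearing the cyano group and one ester group, and C8, bearing the other ester group and one hydrogen; the drawing fixes the configuration of each.

One set of geometries, optimised at B3LYP-D3(BJ)/def2-SVP, serves both levels; the energies are electronic, in the gas phase; by reaction energy is meant the difference between the separate, relaxed molecules of the two sides.

At B3LYP-D3(BJ)/def2-SVP this step's reaction energy is -20.2 kcal/mol; at ωB97M-V/def2-TZVP it is -26.1 kcal/mol; that is a shift of -5.9 kcal/mol.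

Over 719 counted steps of this class, the same change of level shifts the reaction energy by -5.9 kcal/mol in the median, by -7.4 kcal/mol to -4.4 kcal/mol in eight of ten; among those counted, this step lies inside that span.

For a further step of this class, take 5.9 kcal/mol off the value at B3LYP-D3(BJ)/def2-SVP, and the result estimates its reaction energy at ωB97M-V/def2-TZVP; the margin is 1.5 kcal/mol, as far as that span reaches from the median; it is the shift's spread that the margin measures: how near either level comes to the true value is another matter.

On this step -20.2 kcal/mol less 5.9 kcal/mol gives -26.1 kcal/mol, which is the value computed at ωB97M-V/def2-TZVP to the tenth.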